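`CC(C)[C:5](C)=[C:2]=O.CCC[CH:6]=[O:7]>>CCC[C@@H:6]1[C@@:5](C)(C(C)C)[C:2](=O)[O:7]1`

`CC(C)[C:5](C)=[C:2]=O.FC(F)[CH:6]=[O:7]>>CC(C)[C@:5]1(C)[C:2](=O)[O:7][C@H:6]1C(F)F`

Read from left to right, both reactions drawn here are of one class: each is a [2+2] cycloaddition of a ketene with a carbonyl compound to a beta-lactone.

In both reactions the ketene is the same molecule: C5 and C2 are joined by a double bond, C2 carries a doubly bonded oxygen, and C5 bears a methyl group and an isopropyl group. The partner in each reaction is an aldehyde, with C6 as its carbonyl carbon and O7 as its carbonyl oxygen. The bond changes are the same for both members: C5-C6 forms, C2-O7 forms, C5-C2 drops to a single bond and C6-O7 drops to a single bond. The oxygen on C2 remains a carbonyl oxygen. The one group that is changed stands on C6, an atom that gains a bond. The propyl member has a propyl group there, which makes its aldehyde butanal. The difluoromethyl member has a difluoromethyl group there, which makes its aldehyde difluoroacetaldehyde, and both fluorines sit on the carbon bonded directly to C6. Each product contains a four-membered ring of three carbons and one oxygen. That ring runs from C5 through C2 and O7 to C6 and closes back on C5. In each product C5 bears the methyl and isopropyl groups, while C6 bears one hydrogen and the group that differs.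

A gap is called only where it is larger than 1.0 kcal/mol; electronic energy and the gas phase apply to every barrier here; both levels use one set of geometries, optimised at B3LYP-D3(BJ)/def2-SVP; for either member a barrier is the height above the separated molecules.

The barriers at B3LYP/def2-SVP are 29.6 kcal/mol for the propyl member and 26.0 kcal/mol for the difluoromethyl member; the difluoromethyl member's is the lower by 3.6 kcal/mol.

For the propyl member the barrier at B3LYP-D3(BJ)/def2-SVP is 21.4 kcal/mol, for the difluoromethyl member it is 18.4 kcal/mol: the difluoromethyl member has the lower barrier, by 3.0 kcal/mol.

The barriers move by -8.2 kcal/mol for the propyl member and by -7.6 kcal/mol for the difluoromethyl member between B3LYP/def2-SVP and B3LYP-D3(BJ)/def2-SVP; taken as the difluoromethyl member's barrier less the propyl member's, the gap is -3.6 kcal/mol at B3LYP/def2-SVP and -3.0 kcal/mol at B3LYP-D3(BJ)/def2-SVP, a move of 0.6 kcal/mol.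

Across 461 counted pairs of 357 reactions in this class, 5.6 kcal/mol is the median size of a barrier's move and 0.7 kcal/mol that of a gap's; eight of ten gaps move by 1.4 kcal/mol or less; of the 356 pairs whose gap is called at B3LYP/def2-SVP, the order at B3LYP-D3(BJ)/def2-SVP is the same in 318, the reverse in 1 and too close to call in 37; the count takes in this pair too.

Should a further pair of this class come up, the estimate of the gap at B3LYP-D3(BJ)/def2-SVP is the gap at B3LYP/def2-SVP, to within 1.4 kcal/mol in eight cases of ten; a single barrier is another matter: its median move, 5.6 kcal/mol, is at least twice the gap's, 0.7 kcal/mol; what is counted is what the change of level does to a pair's gap, not the error of either level.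

Here the gap moves by 0.6 kcal/mol, which is within the allowance of 1.4 kcal/mol; the pair's order holds: the difluoromethyl member has the lower barrier at B3LYP/def2-SVP and at B3LYP-D3(BJ)/def2-SVP.

How often such an estimate holds was counted on some computed cases of the class; for further cases it may hold less often.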